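The bonds to be made and broken can be read off the labels of this reaction: `Fc1ccc([C:7](=[CH2:9])[N-:6][N+:8]#[C:5]c2ccccc2)cc1>>Fc1ccc([C:7]2=[N:6][N:8]=[C:5](c3ccccc3)[CH2:9]2)cc1`. As drawn, from left to right, this step is a 1,5-electrocyclisation of an N-vinyl nitrile imine. C5-C9 is the one bond that has to be made. The other three changes are changes of bond order, and nothing has to be broken outright.

The reactant is an open chain of five atoms, with a pair of opposite formal charges in its middle. At one end stands C9, a methylene carbon with two hydrogens, doubly bonded to C7. C7 carries a fluorophenyl ring and a single bond to N6. N6 bears the formal negative charge and is singly bonded to N8, which bears the formal positive charge. N8 is triply bonded to C5, the other end of the chain, and C5 carries a plain phenyl ring. The fluorine stands para to C7 on its ring.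

To reach the product, the two ends of the chain have to meet. C5-C9 forms between them. C7-C9 drops to a single bond, N6-C7 rises to a double bond, and C5-N8 goes from triple to double as drawn. No hydrogen moves.

What is new in the product is a five-membered ring, closed by the new bond and free of formal charges. C9 is now a ring methylene standing between the two carbons that carry the aromatic rings.

Barriers from the reactant at its lowest located minimum, in electronic energy, in the gas phase, on geometries optimised at B3LYP-D3(BJ)/def2-SVP. At M06-2X/def2-TZVP this step's barrier is 17.5 kcal/mol, at ωB97M-V/def2-TZVP 12.6 kcal/mol: a move by -4.9 kcal/mol. Over 100 steps of the class, computed alike, that change has a median of -4.1 kcal/mol; its middle eight tenths run from -5.1 kcal/mol to -3.7 kcal/mol: this step lies inside that span. What to allow for on a next step of this class computed alike: 1.0 kcal/mol around the barrier at M06-2X/def2-TZVP with the class's median added, as in eight of ten or more of these steps. For this step the sum is 13.4 kcal/mol and the barrier at ωB97M-V/def2-TZVP 12.6 kcal/mol: 0.8 kcal/mol apart, within the allowance; without the median added the miss is 4.9 kcal/mol; this step is itself among the 100 steps counted.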